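Which groups sit on and next to the reacting atoms can be read from the drawing: `C[C:4]#[N+:8][CH-:1]/[C:5](C)=[C:2](/Oc1ccccc1)[CH3:7]>>C/[CH:4]=[N:8]/[CH:1]=[C:5](/C)[C:2](Oc1ccccc1)=[CH2:7]`. On the left, the nitrile carbon C4 carries a methyl group and is triply bonded to N8, which bears the formal positive charge. N8 is joined to C1, a carbon with one hydrogen and the formal negative charge. C1 is bonded to C5, which carries a methyl group and is doubly bonded to C2. C2 holds a phenoxy group through its oxygen and also the methyl carbon C7, and H7 is one of the three hydrogens on C7. On the right, the former H7 stands on C4, C7 is a methylene end, and the phenoxy group remains on C2. Read across the arrow, H7-C4 forms and H7-C7 breaks; C7-C2 rises to a double bond, C5-C1 rises to a double bond, C2-C5 drops to a single bond, and C4-N8 drops to a double bond. The step drawn here, read from left to right, is a [1,6] shift of hydrogen from a methyl group, cis to the dipole on the far carbon of the vinyl group, to the nitrile carbon of a C-vinyl nitrile ylide, giving a 2-azatriene.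

The saddle point and the minima on both sides were optimised at B3LYP-D3(BJ)/def2-SVP in the gas phase, and every other level discussed here is a single point on those geometries. How high is the barrier to carrying H7 across to C4, how far does that number differ from level to level, and what reaction energy stands beside it at each level?

Unless something else is named, barriers are counted from the minimum at the reactant end of the path and given in electronic energy, in the gas phase, at B3LYP-D3(BJ)/def2-SVP. For the passage of H7 from C7 to C4, the calculation finds a barrier of 9.0 kcal/mol in electronic energy above the minimum at the reactant end of the path at B3LYP-D3(BJ)/def2-SVP in the gas phase. Taking the dispersion term out on the same basis set leaves a barrier of 11.0 kcal/mol in electronic energy above the minimum at the reactant end of the path at B3LYP/def2-SVP//B3LYP-D3(BJ)/def2-SVP in the gas phase. Keeping the dispersion term and changing the basis set, the same geometries give a barrier of 10.2 kcal/mol in electronic energy above the minimum at the reactant end of the path at B3LYP-D3(BJ)/def2-TZVP//B3LYP-D3(BJ)/def2-SVP in the gas phase. On that basis set, another density functional with the same dispersion term gives a barrier of 8.4 kcal/mol in electronic energy above the minimum at the reactant end of the path at PBE0-D3(BJ)/def2-TZVP//B3LYP-D3(BJ)/def2-SVP in the gas phase. Back on the basis set of the geometries, the next level has a barrier of 10.3 kcal/mol in electronic energy above the minimum at the reactant end of the path at ωB97X-D/def2-SVP//B3LYP-D3(BJ)/def2-SVP in the gas phase. The remaining level yields a barrier of 12.5 kcal/mol in electronic energy above the minimum at the reactant end of the path at ωB97M-V/def2-TZVP//B3LYP-D3(BJ)/def2-SVP in the gas phase.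

Now the reaction energies, in the same order. The geometry's own level has a reaction energy that comes to -20.1 kcal/mol in electronic energy between the minima at the two ends of the path at B3LYP-D3(BJ)/def2-SVP in the gas phase. With the dispersion term removed, the same geometries give a reaction energy that comes to -18.7 kcal/mol in electronic energy between the minima at the two ends of the path at B3LYP/def2-SVP//B3LYP-D3(BJ)/def2-SVP in the gas phase. The next two entries are a reaction energy that comes to -21.5 kcal/mol in electronic energy between the minima at the two ends of the path at B3LYP-D3(BJ)/def2-TZVP//B3LYP-D3(BJ)/def2-SVP in the gas phase and a reaction energy that comes to -21.4 kcal/mol in electronic energy between the minima at the two ends of the path at PBE0-D3(BJ)/def2-TZVP//B3LYP-D3(BJ)/def2-SVP in the gas phase. The series closes with a reaction energy that comes to -22.5 kcal/mol in electronic energy between the minima at the two ends of the path at ωB97X-D/def2-SVP//B3LYP-D3(BJ)/def2-SVP in the gas phase and a reaction energy that comes to -25.5 kcal/mol in electronic energy between the minima at the two ends of the path at ωB97M-V/def2-TZVP//B3LYP-D3(BJ)/def2-SVP in the gas phase.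

Set against the geometry's own level, the shifts in the barrier come in the same sequence, opening with the dispersion term. At B3LYP-D3(BJ)/def2-SVP, in electronic energy, the D3(BJ) dispersion term lowers the barrier, counted from the minimum at the reactant end of the path, by 2.0 kcal/mol. With the basis set exchanged, from B3LYP-D3(BJ)/def2-SVP to B3LYP-D3(BJ)/def2-TZVP//B3LYP-D3(BJ)/def2-SVP the barrier, counted from the minimum at the reactant end of the path, rises by 1.2 kcal/mol; both barriers are in electronic energy in the gas phase. For the second density functional on that basis set, from B3LYP-D3(BJ)/def2-SVP to PBE0-D3(BJ)/def2-TZVP//B3LYP-D3(BJ)/def2-SVP the barrier, counted from the minimum at the reactant end of the path, moves by 0.6 kcal/mol: the two values count as about the same; both barriers are in electronic energy in the gas phase. On the basis set of the geometries, from B3LYP-D3(BJ)/def2-SVP to ωB97X-D/def2-SVP//B3LYP-D3(BJ)/def2-SVP the barrier, counted from the minimum at the reactant end of the path, rises by 1.3 kcal/mol; both barriers are in electronic energy in the gas phase. For the remaining level, from B3LYP-D3(BJ)/def2-SVP to ωB97M-V/def2-TZVP//B3LYP-D3(BJ)/def2-SVP the barrier, counted from the minimum at the reactant end of the path, rises by 3.5 kcal/mol; both barriers are in electronic energy in the gas phase.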